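On seeing `CC(C)(C)O[C:6]([CH2:1][O:5][CH:2]=[CH2:8])=[CH2:4]` and `CC(C)(C)O[C:6](=[CH2:1])[CH2:4][CH2:8][CH:2]=[O:5]`, the forecaster thought at once of a sigmatropic shift of an allyl vinyl ether. You can follow that on the drawn structures yourself. O5-C1 breaks. C8-C4 forms. C2-O5 rises to a double bond, and with it the ether oxygen ends as the oxygen of an aldehyde. C1-C6 rises to a double bond as well, while C8-C2 drops to a single bond and C6-C4 drops to a single bond. Which atoms take part? C1, O5, C2, C8, C4 and C6, six of them, and at the transition state they form a ring in a chair shape.

What else is on that framework? Only the tert-butoxy group, which is bonded to C6, the middle carbon of the three-carbon fragment. The forecaster reasoned that an oxygen substituent at this position would interact with the partial charge developing as the carbon-oxygen bond loosens. It reasoned further that the product double bond would become that of an enol ether and should be stabilised by the lone pair on the oxygen. The forecaster concluded that both effects should bring the barrier below that of the unsubstituted parent ether. The tert-butyl group was thought to sit away from the bond-making region, and the forecaster expected it to matter hardly at all.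

How did it picture the geometry? The forecaster expected the breaking carbon-oxygen bond to be clearly stretched from its single-bond value. The forming carbon-carbon bond should, it thought, still be long. The forecaster judged that both distances would lie roughly midway between their reactant and product values, so it expected a central transition state.

Now to the calculation, and you begin with the geometry. The optimised saddle point has a single imaginary frequency of 461i cm-1, and in it you find C8-C4 at 2.39 Å at the transition state. The forecast of 2.27 Å for C8-C4 was 0.12 Å too short, which counts as a hit. For scale, the finished bond is C8-C4 at 1.54 Å at the product end of the path. What about the bond that is given up? It starts as O5-C1 at 1.42 Å at the reactant end of the path, and the saddle point shows O5-C1 at 1.91 Å at the transition state. On this second distance, the forecast of 1.93 Å for O5-C1 was 0.02 Å too long, which counts as a hit.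

How high is the climb? A word on conventions is needed here: the level is ωB97M-V/def2-TZVP//B3LYP-D3(BJ)/def2-SVP in the gas phase and the energies are given in electronic energy, unless something else is named; a barrier is counted from the minimum at the reactant end of the path. The step has a -22.0 kcal/mol reaction energy in electronic energy between the minima at the two ends of the path at ωB97M-V/def2-TZVP//B3LYP-D3(BJ)/def2-SVP in the gas phase. To get there the molecule must pass a 33.0 kcal/mol barrier in electronic energy above the minimum at the reactant end of the path at ωB97M-V/def2-TZVP//B3LYP-D3(BJ)/def2-SVP in the gas phase. As to that height, the blind forecast of 25.0 kcal/mol for the barrier in electronic energy above the minimum at the reactant end of the path at ωB97M-V/def2-TZVP//B3LYP-D3(BJ)/def2-SVP in the gas phase was 8.0 kcal/mol too low.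

Where on the way between the two ends does the saddle point stand? You need a measure for that question: by bond order is meant the Wiberg bond order in the IAO basis, by charge the IAO charge, at B3LYP-D3(BJ)/def2-SVP. Computed in this way, C8-C4 has made 29% of its change in bond order at the transition state, and O5-C1 has made 52% of its change in bond order. Over both bonds, the two forming and breaking bonds have made 41% of their change in bond order on average. Regarding the position of the saddle point, the blind forecast that the transition state would be central holds: this is a central transition state.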